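Let us start with what sits on the reacting atoms in `C/[CH:3]=[CH:2]/[CH:1]=[CH2:4].Fc1cc(F)cc(C[CH:6]=[O:8])c1>>C[C@@H:3]1[CH:2]=[CH:1][CH2:4][O:8][C@@H:6]1Cc1cc(F)cc(F)c1`. C3 carries a methyl group, and C4 is the bare methylene end of the diene. C6 is the aldehyde carbon and bears a methylene that leads to a difluorinated phenyl ring, and O8 is the carbonyl oxygen. C3-C6 and C4-O8 are the new bonds, so a ring of six atoms closes in the product. C2-C1 rises to a double bond, while C3-C2, C1-C4 and C6-O8 each drop to a single bond.

As drawn, from left to right, this step is a hetero-Diels-Alder reaction of a diene with a heterodienophile.

What might we anticipate from the drawing alone? The forecaster reasoned that the methylene insulated the difluorinated ring from the carbonyl. It thought the aldehyde an ordinary aliphatic one and a weak partner for the diene. The forecaster expected the barrier to stand above that of an all-carbon case. The forecaster also expected the trade of two pi bonds for two new single bonds to release energy. It expected less release than in an all-carbon case because the carbonyl pi bond was strong. Loss of conjugation in the diene should cut into that gain.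

Now we turn to the calculation: energies are given in electronic energy at ωB97M-V/def2-TZVP//B3LYP-D3(BJ)/def2-SVP in the gas phase and a barrier is counted from the separated molecules, unless something else is named. At the saddle point the reacting atoms form a ring of six atoms, and the shape is endo. The calculation gives a 23.7 kcal/mol barrier at ωB97M-V/def2-TZVP//B3LYP-D3(BJ)/def2-SVP in the gas phase, in electronic energy, above the separated molecules. The blind forecast of 29.0 kcal/mol for the barrier in electronic energy above the separated molecules at ωB97M-V/def2-TZVP//B3LYP-D3(BJ)/def2-SVP in the gas phase lies 5.3 kcal/mol over the calculated value.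

Let us go through the kinds of energy on the board. Zero-point energy is the vibrational energy that a molecule keeps even in its lowest state. With that term in place we write a 26.4 kcal/mol barrier at ωB97M-V/def2-TZVP//B3LYP-D3(BJ)/def2-SVP in the gas phase, in electronic energy with zero-point energy, above the separated molecules. Enthalpy comes next, with a 25.2 kcal/mol barrier at ωB97M-V/def2-TZVP//B3LYP-D3(BJ)/def2-SVP in the gas phase, in enthalpy, above the separated molecules. Free energy brings us to a 41.3 kcal/mol barrier at ωB97M-V/def2-TZVP//B3LYP-D3(BJ)/def2-SVP in the gas phase, in free energy (harmonic, 1 atm), above the separated molecules. The low-mode treatment gives a 41.6 kcal/mol barrier at ωB97M-V/def2-TZVP//B3LYP-D3(BJ)/def2-SVP in the gas phase, in free energy (low modes after Grimme, 1 atm), above the separated molecules. The other standard state gives a 39.4 kcal/mol barrier at ωB97M-V/def2-TZVP//B3LYP-D3(BJ)/def2-SVP in the gas phase, in free energy (harmonic, 1 M), above the separated molecules, and its low-mode counterpart is a 39.7 kcal/mol barrier at ωB97M-V/def2-TZVP//B3LYP-D3(BJ)/def2-SVP in the gas phase, in free energy (low modes after Grimme, 1 M), above the separated molecules.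

Now we keep the geometries and vary the method: keeping the structures of the saddle point and of the minima on both sides as B3LYP-D3(BJ)/def2-SVP gave them, the barrier in electronic energy above the separated molecules in the gas phase is 17.4 kcal/mol at B3LYP-D3(BJ)/def2-SVP, 29.3 kcal/mol at B3LYP/6-31G(d), 16.6 kcal/mol at B3LYP-D3(BJ)/6-31G(d), 19.3 kcal/mol at PBE0-D3(BJ)/def2-TZVP and 23.7 kcal/mol at ωB97M-V/def2-TZVP. Taking the methods one at a time, with B3LYP-D3(BJ)/def2-SVP as the reference, B3LYP/6-31G(d)//B3LYP-D3(BJ)/def2-SVP gives a barrier, counted from the separated molecules, that is 11.9 kcal/mol higher, in electronic energy in the gas phase. On the next line of the board, with B3LYP-D3(BJ)/def2-SVP as the reference, B3LYP-D3(BJ)/6-31G(d)//B3LYP-D3(BJ)/def2-SVP moves the barrier, counted from the separated molecules, by no more than 0.8 kcal/mol, in electronic energy in the gas phase: the two values count as about the same. On the line below that, with B3LYP-D3(BJ)/def2-SVP as the reference, PBE0-D3(BJ)/def2-TZVP//B3LYP-D3(BJ)/def2-SVP gives a barrier, counted from the separated molecules, that is 1.9 kcal/mol higher, in electronic energy in the gas phase.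

Last we bring in the continuum models. Going from the gas phase to a conductor-like polarizable continuum model of acetonitrile at B3LYP-D3(BJ)/def2-SVP, in electronic energy, raises the barrier, counted from the separated molecules, by 3.1 kcal/mol. With the second model of that solvent, going from the gas phase to the SMD (solvation model based on density) continuum model of acetonitrile at B3LYP-D3(BJ)/def2-SVP, in electronic energy, raises the barrier, counted from the separated molecules, by 3.5 kcal/mol. For the other solvent, going from the gas phase to a conductor-like polarizable continuum model of toluene at B3LYP-D3(BJ)/def2-SVP, in electronic energy, raises the barrier, counted from the separated molecules, by 1.7 kcal/mol. And with its second model, going from the gas phase to the SMD (solvation model based on density) continuum model of toluene at B3LYP-D3(BJ)/def2-SVP, in electronic energy, raises the barrier, counted from the separated molecules, by 2.3 kcal/mol.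

Where does the step lead? The path ends with a -18.3 kcal/mol reaction energy at ωB97M-V/def2-TZVP//B3LYP-D3(BJ)/def2-SVP in the gas phase, in electronic energy, between the minima at the two ends of the path. We also note a -16.5 kcal/mol reaction energy at B3LYP-D3(BJ)/def2-SVP in the gas phase, in electronic energy, between the minima at the two ends of the path. The two sides show a -27.5 kcal/mol reaction energy at ωB97M-V/def2-TZVP//B3LYP-D3(BJ)/def2-SVP in the gas phase, in electronic energy, between the separate, relaxed molecules of the two sides. The blind forecast of -20.0 kcal/mol for the reaction energy in electronic energy between the separate, relaxed molecules of the two sides at ωB97M-V/def2-TZVP//B3LYP-D3(BJ)/def2-SVP in the gas phase lies 7.5 kcal/mol over the calculated value.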